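`[Pd:2]([Br:6])([C@H:3]([CH2:1]c1ncc(CSc2oc(nn2)-c2ccc(F)cc2)cc1)C(OC)=O)<-[C:5]1N(C(C)C)C=CN1C(C)C`

A: The organic partner is an alkyl chain held on palladium through C3, which also carries a methyl ester. Its neighbour C1 bears a pyridine ring, and that ring leads through a methylene and a sulfur atom to an oxadiazole ring with a fluorophenyl group.

B: Here is the whole change. `[Pd:2]([Br:6])([C@H:3]([CH2:1]c1ncc(CSc2oc(nn2)-c2ccc(F)cc2)cc1)C(OC)=O)<-[C:5]1N(C(C)C)C=CN1C(C)C>>[PdH:2]<-1(<-[C:5]2N(C=CN2C(C)C)C(C)C)(<-[CH:3](C(OC)=O)=[CH:1]1c1ncc(CSc2nnc(-c3ccc(F)cc3)o2)cc1)[Br:6]`

A: What kind of event is that, and who supplied the figures?

B: The drawing shows a beta-hydride elimination at palladium. In the drawing Pd2-H1 forms while C1-H1 breaks; C1 joins Pd2 as part of the bound alkene. Both energies and geometries are those of the neural network potential OrbMol v2.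

A: What sits on the metal before anything moves?

B: In the starting complex Pd2 holds a diisopropyl imidazolylidene carbene and bromide. Though it is not drawn, at the start H1 and C1 are already held by Pd2, an agostic contact. At the start C3 stands across Pd2 from C5, at the end the former H1 from Br6, and no rearranged form was examined.

A: A blind forecast came first; it saw the drawing, the type of step and a note on the start, and no number. What was its thinking?

B: The forecaster took the start for an already held complex, with H1 leaning on Pd2 and the C1-H1 bond stretched, and it looked for a small barrier, mostly the cost of finishing the transfer and turning the new double bond into the coordination plane. It reasoned that the strongly donating carbene opposite C3 weakened the Pd2-C3 bond, and that the weakly influencing bromide opposite the hydrogen left room for a hydride there. It judged that the moderate crowding from the isopropyl groups favoured the change as well. The ester on C3 made the alkyl carbon a poorer donor, it thought, but made the alkene a good acceptor from the electron-rich metal, and the ring on C1 conjugated with the new double bond. These effects stabilised the product, and it settled on a mildly uphill step, trading a carbon-hydrogen and a metal-carbon bond for a metal-hydride bond and a held alkene. It pictured the saddle point as late, with Pd2-H1 almost a full hydride bond and C1-H1 well stretched.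

A: How did the hydrogen actually travel?

B: C1-H1 goes from 1.22 Å before the step to 1.66 Å at the saddle. On C1-H1 at the saddle the forecaster offered 1.50 Å, which is 0.16 Å too short. Pd2-H1 is 1.56 Å in the transition structure and 1.53 Å after the step. On Pd2-H1 in the transition structure the forecaster offered 1.60 Å, which is 0.04 Å too long.

A: And the carbon frame around it?

B: Before the step Pd2-C1 is 2.29 Å, at the saddle point 2.23 Å. Pd2-C3 goes from 2.04 Å before the step to 2.13 Å in the transition structure and to 2.23 Å after the step. At the saddle point C3-C1 reads 1.41 Å; it is 1.48 Å before the step and 1.36 Å after the step. At the end the two groups on the bound alkene stand on opposite sides of the double bond.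

A: What do the other two ligands do?

B: Before the step Pd2-C5 is 2.08 Å, at the saddle point 2.05 Å, after the step 2.01 Å. Before the step Pd2-Br6 is 2.45 Å, at the saddle point 2.51 Å, after the step 2.58 Å. At the saddle point the angle C3-Pd2-Br6 comes to 93°; it is 95° before the step and 87° after the step.

A: Where do the energies come from?

B: OrbMol v2 was fitted to ωB97M-V/def2-TZVPD, and a small network trained at this level on like steps corrected its electronic energies.

A: On what footing do they stand, and what do they give?

B: Gas-phase electronic energy is meant, measured from the first minimum. The path makes a climb of 2.7 kcal/mol to the saddle point. The barrier belongs to one initial conformer. On the barrier the forecaster said 6.0 kcal/mol, which is 3.3 kcal/mol too high. Counted from the start, the final form is 1.9 kcal/mol lower. The guess for the end minus the start, 3.0 kcal/mol, came out 4.9 kcal/mol too high.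

A: What limits these figures?

B: In one direction, forward or back, the barrier is near the error of the method. Zero-point energy is missing from the electronic energies, and a hydrogen moves in this step. The other steps of the cycle were left out.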